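Let us put the step on the board: `c1cccc(/C=C(/[CH:5]=[CH:6]/C(C2=C(CNC2=O)O)=O)Cl)c1.[CH:1]1C[CH:2]=[CH:7][CH:8]=1.N(c1ccccc1)c1c(=O)c(=O)c1Nc1ccccc1>>C1[C@H:1]2[CH:8]=[CH:7][C@@H:2]1[C@@H:5](/C(=C/c1ccccc1)Cl)[C@@H:6]2C(C1=C(CNC1=O)O)=O.c1(c(c(c1=O)=O)Nc1ccccc1)Nc1ccccc1`. The forecaster pictured the cyclopentadiene as the diene and the C5-C6 double bond as the dienophile. In kind, the step is a Diels-Alder reaction of an unsaturated carbonyl compound with a squaramide beside it. The forecaster saw the structures, the changing bonds, the method and the questions, but no number.

We stay with that reasoning for a while, on the left of the board. The forecaster assumed that the unchanged diphenylsquaramide would draw electron density out of the enone and would lower its acceptor orbital. The forecaster reasoned that C5 should be the electrophilic end of the dienophile, with the acyl group on C6. It expected the largest orbital coefficient of the acceptor at C5, and it expected C5-C2 to be the shorter of the two new bonds at the transition state. The forecaster reasoned that negative charge would flow through C6 into the carbonyl groups and would delay bonding at that carbon. It expected the diphenylsquaramide to sharpen this difference between the two bonds. The forecaster judged that the chlorinated styryl group on C5 would push against bonding at that carbon but would not reverse the polarization.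

The forecaster then reasoned from the cost of joining cyclopentadiene to a simple enone. It expected strong activation by the acyl group and the diphenylsquaramide to bring that cost down. It expected the substituent on C5 and the lost extended conjugation to raise the cost slightly. The forecaster concluded with one figure for the barrier and one length for each new bond.

Now we turn to the right of the board. Both energies and geometries come from OrbMol v2, which is a neural network potential. The potential was trained to match ωB97M-V with def2-TZVPD. Geometries and energies both include a correction from a small network taught on like steps at the potential's target DFT level. The measure is gas-phase electronic energy, from the reactant-side minimum; in that minimum the molecules form one complex. For the step as a whole we write down a -19.6 kcal/mol reaction energy, between the minima at either end, where the products remain together as one complex. The climb itself comes out as a 17.0 kcal/mol barrier. The blind forecast of 13.0 kcal/mol for the barrier ended up 4.0 kcal/mol too low. The start is one located arrangement of the partners, in one conformer, which need not be the lowest.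

Next we look at the bonds. The bond orders are Wiberg's, by GFN2-xTB. In the drawn product, C7-C8 turns into a double bond, and C2-C7, C8-C1 and C6-C5 each drop to a single bond. The saddle point carries a C5-C2 bond order of 0.42 at the transition state and a C6-C1 bond order of 0.20. In its substrate part we read a C6-C5 bond order of 1.36. The former cyclopentadiene ring shows a C2-C7 bond order of 1.39, a C7-C8 bond order of 1.40 and a C8-C1 bond order of 1.51.

We finish with the lengths of the two new bonds. The optimised product has C5-C2 at 1.57 Å in the path's last minimum and C6-C1 measuring 1.58 Å at the end of the path. The saddle point has C5-C2 measuring 2.03 Å. The forecast of 2.08 Å for C5-C2 lay 0.05 Å too long. At the other pair of carbons, the computed structure has C6-C1 at 2.45 Å at the saddle. The forecast of 2.65 Å for C6-C1 proved 0.20 Å too long. The drawing leaves out a hydrogen bond from a hydrogen on nitrogen of the diphenylsquaramide to a carbonyl oxygen (two bonds from C6), present at all three points. The carbonyl group on the alkene lies under the diene (endo), and the other approach is not told here.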